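`[H]/N=[CH:6]\C.[H]/N=[C:3](/C)[N:8](C)N`

A methyl group sits on each of C3, C6 and N8, three of the reacting atoms, in the reaction `[H]/N=[CH:6]\C.[H]/N=[C:3](/C)[N:8](C)N>>C[NH:8]N.[H]/N=[C:3](C)\[C:6](C)=N\[H]`. A class here gathers steps in which the same bonds change; in this step a carbon-carbon bond forms, a hydrogen-nitrogen bond forms, a carbon-hydrogen bond breaks and a carbon-nitrogen bond breaks; its fellow members are steps that start from two molecules, from a public data set, recomputed here. Membership goes by the changing bonds and by which of them share an atom, not by what else the molecules bear; the largest member has 10 non-hydrogen atoms. The reactant that holds C6 is an imine of two carbons: C6 bears a methyl group and H6 and is doubly bonded to a nitrogen that carries one hydrogen. The reactant that holds C3 has a carbon-nitrogen double bond as well, again to a nitrogen with one hydrogen, and C3 also bears a methyl group. Its third substituent is N8, which carries a methyl group and an amino group and no hydrogen. Both reacting carbons are imine carbons. C3-C6 forms between these two carbons, and N8-H6 forms on the nitrogen that has no hydrogen in the reactant; C6-H6 and N8-C3 break. At the saddle point C3, C6, H6 and N8 form a ring of four atoms. New in one product is the C3-C6 bond, which links two carbons that each bear a methyl group and an imine nitrogen, giving a diimine; new in the other product, methylhydrazine, is the N8-H6 bond, and N8 there bears a methyl group, an amino group and the former H6. Both barriers count from the separated molecules, at B3LYP-D3(BJ)/def2-SVP, with geometries and harmonic frequencies of that level, as ideal gases at 298.15 K and 1 atm each; in this class two molecules meet at the saddle point. From electronic to Gibbs free energy a barrier adds three changes: zero-point energy, thermal enthalpy, and entropy times minus the temperature. The electronic barrier of this step, 69.1 kcal/mol, becomes 80.4 kcal/mol in free energy: the correction amounts to +11.3 kcal/mol. At the saddle point the two partners travel and tumble as one body; the free motion that is lost shows in the entropy term, +12.6 kcal/mol by itself. 130 steps counted for the class: a median correction of +9.7 kcal/mol, four in five between +8.3 kcal/mol and +11.2 kcal/mol; this step's correction lies over that range. Adding 9.7 kcal/mol to the electronic barrier of each of these steps gave the one in free energy to within 1.5 kcal/mol in at least four cases in five: the margin to keep. Here: 69.1 kcal/mol plus 9.7 kcal/mol makes 78.8 kcal/mol, against 80.4 kcal/mol computed: 1.6 kcal/mol apart, outside the margin.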